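Start with the bonds, everyone: in `COC(=O)[c:6]1[n:2][n:8][cH:3][n:10][n:11]1.C[C:7]#[C:5]CO>>COC(=O)[C@:6]12[N:2]=[N:8][C@H:3]([N:10]=[N:11]1)[C:5](CO)=[C:7]2C` two bonds have to be made, C6-C7 and C3-C5, and none has to break outright. The step drawn here, read from left to right, is a Diels-Alder reaction of an azine with an alkyne.

Now read the structures with me. The ring of `COC(=O)[c:6]1[n:2][n:8][cH:3][n:10][n:11]1` has six atoms, four of them nitrogen. Walk round it and you pass C6, N2, N8, C3, N10 and N11, and then you are back at C6. The ester group stands on C6, and C3 carries a hydrogen. You count two nitrogens between C6 and C3 on either side of the ring. In `C[C:7]#[C:5]CO` the triple bond joins C7 and C5; C7 carries the methyl group, and C5 carries the hydroxymethyl group. Put the labels side by side and you see where each alkyne carbon goes: C7 to the ester carbon C6, and C5 to the ring carbon C3 with its hydrogen.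

Now look at `COC(=O)[C@:6]12[N:2]=[N:8][C@H:3]([N:10]=[N:11]1)[C:5](CO)=[C:7]2C`. C6 and C3 are its bridgeheads, and three bridges run between them: N2 and N8, N10 and N11, C5 and C7. Compare the drawings bond by bond. C6-N11 drops to a single bond, and so do C6-N2, N10-C3 and N8-C3. N11-N10 rises to a double bond, and N2-N8 does too. C7-C5, a triple bond in the alkyne, drops to a double bond. Keep those labels in front of you.

Two conventions come next, and then we walk the path. Here the level is B3LYP-D3(BJ)/def2-SVP in the gas phase, energies are told in electronic energy and a barrier is measured from the complex of the two partners, save where something else is named. Bond orders are Wiberg bond orders in the IAO basis.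

Where does the transition state lie? The transition state comes at 41% of the stretch of the path in which the bonds change. Watch C6-C7 and C3-C5 there in the computed path: at 41% of the stretch of the path in which the bonds change, the electronic energy at B3LYP-D3(BJ)/def2-SVP in the gas phase is 24.8 kcal/mol above the complex of the two partners, with C6-C7 at 2.39 Å (bond order 0.23), C3-C5 at 2.08 Å (0.36).

How high is the barrier, then? You get a barrier of 24.8 kcal/mol at B3LYP-D3(BJ)/def2-SVP in the gas phase, in electronic energy, above the complex of the two partners. Beside it stands a barrier of 25.0 kcal/mol at ωB97M-V/def2-TZVP//B3LYP-D3(BJ)/def2-SVP in the gas phase, in electronic energy, above the complex of the two partners.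

Is this transition state early or late? Early or late is judged here by the bond orders: on average the two forming bonds have come 29% of their way at the transition state (early under 40%, late over 60%), which makes it early; the place on the way, in per cent of the stretch, is a second measure. Along the path the bonds change in one stage.

Walk on along the path and look at C6-C7 and C3-C5 once more: at 77% of the stretch of the path in which the bonds change, the electronic energy at B3LYP-D3(BJ)/def2-SVP in the gas phase is 3.7 kcal/mol above the complex of the two partners, with C6-C7 at 1.95 Å (bond order 0.68), C3-C5 at 1.62 Å (0.87).

Mind that the point at 77% of that stretch is not the path's end: its energy stands 29.4 kcal/mol above the minimum at the product end of the path. The calculation gives a -25.7 kcal/mol reaction energy at B3LYP-D3(BJ)/def2-SVP in the gas phase, in electronic energy, between the minima at the two ends of the path.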